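How high is the barrier between an aryl radical and the double bond on its own side chain? The reaction as drawn is `C([C@H]1O[C@H]([C@H](O)[C@H]([C@@H]1O)O)Oc1ccc(OC[CH:4]=[CH2:9])[c:7]c1CC(=O)O)O>>c1(CC(=O)O)[c:7]2[C@H:4]([CH2:9])COc2ccc1O[C@@H]1O[C@H](CO)[C@@H](O)[C@@H]([C@H]1O)O`. Read left to right, the step is a five-membered ring closure by an aryl radical on an allyl group.

Begin with the reactant. C7 is the ring carbon with the open valence. One of its ring neighbours carries the allyl oxygen and the other carries the carboxylic acid side chain, and the sugar is attached through oxygen on the next ring carbon along. The allyl group runs from its oxygen through a methylene group to C4, and C9 is the terminal methylene end.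

Now the bonds. C4-C7 forms. Nothing breaks as drawn. C9-C4 becomes a single bond, and in the product the open valence stands on C9.

Two questions come out of this. How close are C7 and C4 in the transition state? And how long is C9-C4 there?

The computation finds a C4-C7 distance of 2.33 Å at the saddle point, alongside C9-C4 at 1.34 Å at the transition state. The double bond as drawn comes with C9-C4 of length 1.32 Å at the path's start. The new ring carries C4-C7 at 1.52 Å at the product end, alongside C9-C4 at 1.48 Å at the product end of the path.

What does it cost to reach that transition state? A neural network potential named OrbMol v2 gave coordinates and energies. For the energies, counting starts at the path's first minimum, with gas-phase electronic energy. The ring closure faces a barrier that comes to 1.8 kcal/mol. One starting conformer stands behind the barrier.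

And where does the step finish? The whole step carries a reaction energy that comes to -33.8 kcal/mol between the two end minima. The potential approximates ωB97M-V with def2-TZVPD.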